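As drawn in `N[C:4](=O)[NH:2][CH:7]=[O:3]>>[H]/[N:2]=[CH:7]/[O:3][C:4](N)=O`, N2 carries one hydrogen and stands between two carbonyl carbons: C4, which also bears an amino group, and C7, which bears a hydrogen and the doubly bonded O3. A carbon-oxygen bond forms, a carbon-nitrogen bond breaks, a carbon-nitrogen single bond becomes a double bond and a carbon-oxygen double bond becomes a single bond: this pattern the step shares with the other members of its class, steps that start from one molecule, all from two public data sets, all recomputed at one level. In the steps of one class the same bonds change and the same ones share an atom; the members have at most 10 non-hydrogen atoms.

The reactant is formylurea, an open chain: a urea with a formyl group on N2. In this chain, O3 lies three bonds from C4, by way of C7 and N2. The new bond C4-O3 forms between the formyl oxygen and the urea carbonyl carbon. C4-N2 breaks, and this is the one link that joined N2 to that carbonyl carbon. N2-C7 rises to a double bond, and C7-O3 drops to a single bond. At the saddle point, the reacting atoms C4, N2, C7 and O3 form a ring of four atoms. What is new in the product is a carbamate linkage at O3, with C4 now bonded to O3 in place of N2, and an imine nitrogen N2 that carries a hydrogen and its double bond to C7. The product is an open chain, as the reactant is, and it has the same atoms in a new connection.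

Measured from the minimum at the reactant end of the path, the two barriers share one level, B3LYP-D3(BJ)/def2-SVP, which also gave geometries and harmonic frequencies; the gas counts as ideal, 1 atm, 298.15 K; in this class one molecule passes through the saddle point. Three terms lead from the electronic barrier to the free energy of activation: zero-point energy, thermal enthalpy, and minus the temperature times the entropy, each as a change. This step's barrier goes from 54.9 kcal/mol in electronic energy to 52.6 kcal/mol in free energy: by -2.3 kcal/mol. In the 111 steps counted for this class the median correction is -2.3 kcal/mol, four in five from -3.1 kcal/mol to -1.1 kcal/mol; this step's correction lies inside that range. With 2.3 kcal/mol taken off, the electronic barrier met the barrier in free energy within 1.2 kcal/mol in at least four of five counted steps; the same serves for a further step of the class. For this step the median correction gives 52.6 kcal/mol, the computed barrier 52.6 kcal/mol: a gap of 0.0 kcal/mol, inside the margin.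

How often such an estimate holds was counted on some computed cases of the class; for further cases it may hold less often.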